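`C[N:4]([CH:1]=[O:5])[SiH:8](C)C>>C/[N:4]=[CH:1]/[O:5][SiH:8](C)C`

`C[N:4]([C:1](c1cccc(Cl)c1)=[O:5])[SiH:8](C)C>>C/[N:4]=[C:1](\c1cccc(Cl)c1)[O:5][SiH:8](C)C`

The two reactions shown share their class: either one, taken from left to right as drawn, is a 1,3-shift of a silyl group from nitrogen to oxygen.

One group separates the two structures: the hydrogen on C1 of the hydrogen member is a 3-chlorophenyl group on C1 of the 3-chlorophenyl member. The left-hand side of each reaction is an amide whose nitrogen, N4, bears a dimethylsilyl group through Si8 beside its methyl group. The right-hand side of each reaction is an isomer of that amide, with the dimethylsilyl group on oxygen, at O5. For both members the right-hand side has the Si8-O5 bond, which the left-hand side lacks, and the Si8-N4 bond is gone. N4-C1 rises to a double bond and C1-O5 drops to a single bond. The changed group stands on C1 on both sides. C1 is an end of neither the Si8-O5 bond nor the Si8-N4 bond; it is bonded to N4 and to O5, and it is the shared atom of the two bonds whose drawn order changes. In the 3-chlorophenyl member a ring carbon is the atom bonded to C1, and the chlorine sits further off, on the ring position meta to that carbon.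

Reaction energies are ranked with their signs, the more negative being the lower, and not ranked at 1.0 kcal/mol or less apart; structures are not part of the comparison: reactants and products are the gas-phase ones in both media; both reaction energies are defined alike: the difference between the reactant and the product, each at its lowest located minimum, with the left-hand side subtracted; the four reaction energies are electronic energies, computed at B3LYP-D3(BJ)/def2-SVP.

In the gas phase, 4.7 kcal/mol is computed as the reaction energy of the hydrogen member, 3.3 kcal/mol as that of the 3-chlorophenyl member; the 3-chlorophenyl member's reaction energy is the lower of the two, by 1.4 kcal/mol.

The hydrogen member's reaction energy in a conductor-like polarizable continuum model of acetonitrile amounts to 6.7 kcal/mol, the 3-chlorophenyl member's to 6.0 kcal/mol: a difference of 0.7 kcal/mol, too close to call.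

The difference, the 3-chlorophenyl member's reaction energy less the hydrogen member's, is itself a reaction energy: that of a formal exchange, the 3-chlorophenyl member's reaction run forwards and the hydrogen member's run backwards.

The step from the gas phase to the conductor-like model of acetonitrile changes the reaction energy of the hydrogen member by +2.0 kcal/mol and that of the 3-chlorophenyl member by +2.7 kcal/mol; the difference between the two changes by 0.7 kcal/mol, from -1.4 kcal/mol to -0.7 kcal/mol.

In this class, where 216 pairs of 160 reactions are counted, a reaction energy shifts by 2.0 kcal/mol in the median, a difference by 0.4 kcal/mol (sizes only); eight in ten differences change by 0.6 kcal/mol at most; of 95 pairs with a lower member in the gas phase, that member is still the lower in the conductor-like model of acetonitrile in 68, the other one in none, and the call is too close in 27; the pairs counted for the class include this pair.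

On a further pair from this class, the difference in the gas phase serves as the estimate in the conductor-like model of acetonitrile, to within 0.6 kcal/mol eight times out of ten; the lower member stays the lower in 68 of 95 pairs that can be ranked; for a single reaction energy the median shift is 2.0 kcal/mol: at least twice a difference's 0.4 kcal/mol; the counts compare one setting with the other and give no verdict on the continuum model.

The rule, applied to this pair, misses by 0.7 kcal/mol, outside the 0.6 kcal/mol allowed; the 3-chlorophenyl member lies lower in the gas phase, while in the conductor-like model of acetonitrile no lower member can be named.

How often such an estimate holds was counted on some computed cases of the class; for further cases it may hold less often.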